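`C[CH:6]=[N+:8]=[N-:7].CC(=O)c1ccc(C[C:3]#[CH:9])cc1`

Five atoms make up the ring in which the bonds change: C6, N8 and N7 on one partner, C9 and C3 on the other. The reaction as drawn is `C[CH:6]=[N+:8]=[N-:7].CC(=O)c1ccc(C[C:3]#[CH:9])cc1>>CC(=O)c1ccc(C[C:3]2=[CH:9][N:7]=[N:8][C@H:6]2C)cc1`. As drawn, from left to right, this step is a 1,3-dipolar cycloaddition of a diazo compound to an alkyne.

The left-hand partner is `C[CH:6]=[N+:8]=[N-:7]`. C6 bears a methyl group and one hydrogen and is double-bonded to N8, and N8 is double-bonded to N7. N8 carries the formal positive charge, and N7, the terminal nitrogen, carries the formal negative charge.

The right-hand partner is `[CH:9]#[C:3]Cc1ccc(C(C)=O)cc1`, and it brings the triple bond between C3 and C9. C9 is the terminal carbon and bears one hydrogen. C3 bears a methylene group, and that group links to a benzene ring with an acetyl group in the para position.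

On the left, C6 and C3 belong to different molecules, as do N7 and C9. On the right of the arrow the five atoms are closed into one ring, and neither formal charge remains. Two bonds form, C6-C3 and N7-C9. C6-N8 drops to a single bond. C3-C9 is a triple bond on the left and a double bond on the right. C6 is a stereocentre in the product as drawn, with its hydrogen and its methyl group.

What remains is to walk the path from the left side to the right side, and the walk needs its conventions. Here the level is B3LYP-D3(BJ)/def2-SVP in the gas phase, the energies are given in electronic energy and a barrier is counted from the complex of the two partners, unless something else is named. The charges are IAO charges and the bond orders are of Wiberg's kind, in the IAO basis.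

The pairs to look at are C6 with C3 and N7 with C9, the atoms of the two new bonds: at 25% of the stretch of the path in which the bonds change, the electronic energy at B3LYP-D3(BJ)/def2-SVP in the gas phase is 16.4 kcal/mol above the complex of the two partners, with C6-C3 at 2.36 Å (bond order 0.21), N7-C9 at 2.38 Å (0.19).

Where does the transition state lie on this stretch? The transition state lies at 32% of the stretch of the path in which the bonds change.

How high does the transition state stand? The calculation finds a barrier of 17.1 kcal/mol at B3LYP-D3(BJ)/def2-SVP in the gas phase, in electronic energy, above the complex of the two partners. Beside it stands a barrier of 19.3 kcal/mol at ωB97M-V/def2-TZVP//B3LYP-D3(BJ)/def2-SVP in the gas phase, in electronic energy, above the complex of the two partners.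

How far have the two forming bonds come at the transition state? The two forming bonds have made 27% of their change in bond order at the transition state, on average: by that measure (under 40% early, over 60% late) it is early; where it lies on the way, in per cent of the stretch, is another measure. Along the path the bonds change in one stage.

Beyond the transition state, C6-C3 and N7-C9 are again the bonds to look at: at 76% of the stretch of the path in which the bonds change, the electronic energy at B3LYP-D3(BJ)/def2-SVP in the gas phase is 17.5 kcal/mol below the complex of the two partners, with C6-C3 at 1.71 Å (bond order 0.88), N7-C9 at 1.88 Å (0.78).

The path goes on beyond the point at 76% of that stretch: the energy there is still 32.7 kcal/mol above the minimum at the product end of the path. The step as a whole has a reaction energy of -50.2 kcal/mol at B3LYP-D3(BJ)/def2-SVP in the gas phase, in electronic energy, between the minima at the two ends of the path.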